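`C[C:2]1=[C:6](Cc2ccccc2)[C:5](=O)[C:4](=[O:8])[N:1]1C`

Two bonds have to break, N1-C4 and C4-C5, in the reaction `C[C:2]1=[C:6](Cc2ccccc2)[C:5](=O)[C:4](=[O:8])[N:1]1C>>C/[C:2]([C:6](Cc1ccccc1)=[C:5]=O)=[N:1]\C.[C-:4]#[O+:8]`. The step drawn here, read from left to right, is a loss of carbon monoxide from a pyrrole-2,3-dione to an imidoylketene. The reactant `C[C:2]1=[C:6](Cc2ccccc2)[C:5](=O)[C:4](=[O:8])[N:1]1C` is a five-membered ring of N1, C2, C6, C5 and C4, in which C4 and C5 are adjacent carbonyl carbons: C4 carries O8 and is bonded to N1, while C5 carries an unlabelled oxygen. N1 bears a methyl group, C2 bears a methyl group and is joined by a double bond to C6, and C6 bears a benzyl group. Both bonds that break end at C4. Their loss opens the ring and removes C4 with O8 as the second product `[C-:4]#[O+:8]`. The C4-O8 bond rises to a triple bond in that molecule, which is drawn with a formal negative charge on C4 and a formal positive charge on O8. In the open-chain product `C/[N:1]=[C:2](\C)[C:6](=[C:5]=O)Cc1ccccc1`, N1-C2 rises to a double bond, and N1 has two neighbours, C2 and its methyl carbon. C6-C2 drops to a single bond. C5-C6 rises to a double bond, and C5 stands between C6 and its oxygen with a double bond to each. Nothing was optimised in a solvent model: the gas-phase geometries are kept, and the energy in such a model is computed on them as they are; every barrier here is an electronic energy at B3LYP-D3(BJ)/def2-SVP; the zero of every barrier is the reactant at its lowest located minimum. This step's barrier is 50.8 kcal/mol in the gas phase and 56.3 kcal/mol in a conductor-like polarizable continuum model of acetonitrile: a change of +5.5 kcal/mol. Across the 245 steps counted in this class, the median of the shifts is +5.1 kcal/mol, and +4.0 kcal/mol to +6.0 kcal/mol is the span of eight in ten; this step is one of the counted; it lies within that span. Turning to a further step of this class, to get the barrier in the conductor-like model of acetonitrile, add 5.1 kcal/mol to the one in the gas phase; the margin on that is 1.1 kcal/mol (so far does the span reach from its median); the margin speaks of the shift alone and leaves open whether the continuum model is right. With this step's own numbers the rule reads 50.8 kcal/mol plus 5.1 kcal/mol, or 55.9 kcal/mol, beside 56.3 kcal/mol computed in the conductor-like model of acetonitrile, a distance of 0.4 kcal/mol, inside the margin; with nothing added the gap would be 5.5 kcal/mol.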